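Let us put on the board what the forecaster could see, and what it could not. It had the drawn reactant `[H]/[N:9]=[CH:8]/[CH:1](C)[N:6](N=C)[NH2:4]`, the two products `[H]/[N:4]=[N:6]/N=C` and `C/[CH:1]=[CH:8]\[NH2:9]`, and the list of bonds that change. It had no geometry, no energy and no bond order from any calculation.

We read the drawing ourselves. H4 sits on N4, N4 is bonded to N6, N6 to C1, C1 to C8, and C8 carries the imine nitrogen N9. Those six atoms close a ring once H4 reaches across. N9-H4 forms, H4-N4 breaks, C1-N6 breaks. In the drawn products N6-N4 rises to a double bond, C8-C1 rises to a double bond, and N9-C8 drops to a single bond. One molecule becomes two.

Now the forecaster's line of thought. The forecaster reasoned that both new pi systems would be helped by conjugation. It reasoned that the nitrogen losing its carbon partner already carries two other nitrogens, and that this should weaken the bond to be cut. Against that, the forecaster held that moving a hydrogen from one nitrogen to another around such a loop should be hard. On the barrier it expected a fragmentation that would need thermal activation, and it guessed accordingly. For the geometry the forecaster pictured a balanced saddle point. The carbon-nitrogen bond should be stretched partway to breaking, and the hydrogen was expected to be pulled away from N4 but still in flight between the two nitrogens. The forecaster thought that bond making and bond breaking would be in balance, so the saddle point should lie in the middle of the path.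

We turn to the calculation, geometry to begin with. The ring of six atoms at the saddle point shows lengths of 1.09 Å for N9-H4 and 1.69 Å for H4-N4 and 1.87 Å for C1-N6 at the transition state. For reference, the starting minimum has an H4-N4 distance of 1.03 Å at the reactant end of the path and a C1-N6 distance of 1.48 Å. Before we speak of how far each bond has gone, a convention: bond orders are Wiberg bond orders in the IAO basis and charges are IAO charges, at B3LYP-D3(BJ)/def2-SVP. With that in hand, N9-H4 has made 82% of its change in bond order at the transition state, and H4-N4 has made 82% of its change in bond order. For the heavy-atom bond, C1-N6 has made 47% of its change in bond order. On the sequence, along the path N9-H4 changes before C1-N6, while along the path the bonds change in one stage. What moves at the top of the hill? The calculation gives a single imaginary frequency of 431i cm-1, and in that mode C1-N6 makes up 65% of the stretching of the three forming and breaking bonds in the imaginary mode.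

Now we need energies, and their convention: what follows is electronic energy at M06-2X/def2-TZVP on geometries from B3LYP-D3(BJ)/def2-SVP in the gas phase wherever nothing else is named, with each barrier counted from the minimum at the reactant end of the path. The calculation gives a 38.7 kcal/mol barrier in electronic energy above the minimum at the reactant end of the path at M06-2X/def2-TZVP//B3LYP-D3(BJ)/def2-SVP in the gas phase. Across the whole step it gives a reaction energy of 14.3 kcal/mol in electronic energy between the minima at the two ends of the path at M06-2X/def2-TZVP//B3LYP-D3(BJ)/def2-SVP in the gas phase.

So we go down the guesses one at a time. On the height of the climb, the blind forecast of 36.0 kcal/mol for the barrier in electronic energy above the minimum at the reactant end of the path at M06-2X/def2-TZVP//B3LYP-D3(BJ)/def2-SVP in the gas phase came out 2.7 kcal/mol too low. On the hydrogen's departure from its old partner, the blind forecast of 1.30 Å for H4-N4 at the transition state came out 0.39 Å too short. On the heavy-atom bond, the forecast of 2.05 Å for C1-N6 came out 0.18 Å too long. On the place of the saddle point along the path, the blind forecast that the transition state would be central does not hold: the saddle point is late.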